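`C[C:5](C)([SiH3:6])[C:2]#[N:3]`

Start with the drawing. C5 is a quaternary carbon: it carries two methyl groups, a silyl group and the cyano carbon C2. C2 is triple-bonded to N3, and N3 carries nothing else on the left. The step as drawn is `C[C:5](C)([SiH3:6])[C:2]#[N:3]>>C[C:5](C)=[C:2]=[N:3][SiH3:6]`.

The step drawn here, read from left to right, is a 1,3 shift of silicon from carbon to nitrogen in alpha-silyl nitriles.

Reading the two sides against each other, Si6-N3 forms and Si6-C5 breaks. On the right, C5-C2 and C2-N3 are both drawn double.

What should this cost? The forecaster pictured a cyclic arrangement with silicon bound to C5 and N3 at once. Silicon was thought to tolerate such a geometry far better than carbon. The nitrile would have to bend out of linearity, and that ring should make the climb costly. The forecaster expected the two methyl groups on C5 to help a little.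

For the overall energy, the forecaster reasoned that the new silicon-nitrogen bond would be stronger than the silicon-carbon bond it replaces. The forecaster thought the triple bond of the nitrile would be costly to give up. It concluded that these effects would nearly cancel and that the step should end mildly downhill.

Now for the climb itself. Here the level is ωB97M-V/def2-TZVP//B3LYP-D3(BJ)/def2-SVP in the gas phase, energies are told in electronic energy and a barrier is measured from the reactant at its lowest located minimum, save where something else is named. The calculation gives a barrier of 51.2 kcal/mol above the reactant at its lowest located minimum, in electronic energy at ωB97M-V/def2-TZVP//B3LYP-D3(BJ)/def2-SVP in the gas phase. The blind forecast of 32.0 kcal/mol for the barrier in electronic energy above the reactant at its lowest located minimum at ωB97M-V/def2-TZVP//B3LYP-D3(BJ)/def2-SVP in the gas phase was 19.2 kcal/mol too low.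

That is one way of quoting this saddle point, so I go through the kinds of energy in turn. Zero-point energy comes in next, with a barrier of 50.0 kcal/mol above the reactant at its lowest located minimum, in electronic energy with zero-point energy at ωB97M-V/def2-TZVP//B3LYP-D3(BJ)/def2-SVP in the gas phase. Enthalpy brings a barrier of 49.9 kcal/mol above the reactant at its lowest located minimum, in enthalpy at ωB97M-V/def2-TZVP//B3LYP-D3(BJ)/def2-SVP in the gas phase.

The free energy of activation is the gap in free energy between the saddle point and the reactant, the quantity a rate expression takes. Here the computed value is a barrier of 49.9 kcal/mol above the reactant at its lowest located minimum, in free energy (harmonic, 1 atm) at ωB97M-V/def2-TZVP//B3LYP-D3(BJ)/def2-SVP in the gas phase. The low-mode treatment leads to a barrier of 50.0 kcal/mol above the reactant at its lowest located minimum, in free energy (low modes after Grimme, 1 atm) at ωB97M-V/def2-TZVP//B3LYP-D3(BJ)/def2-SVP in the gas phase. The standard state is the last switch, with a barrier of 49.9 kcal/mol above the reactant at its lowest located minimum, in free energy (harmonic, 1 M) at ωB97M-V/def2-TZVP//B3LYP-D3(BJ)/def2-SVP in the gas phase. Combining that switch with the low-mode treatment brings a barrier of 50.0 kcal/mol above the reactant at its lowest located minimum, in free energy (low modes after Grimme, 1 M) at ωB97M-V/def2-TZVP//B3LYP-D3(BJ)/def2-SVP in the gas phase.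

Where does the count start? The minimum at the reactant end of the path is a starting point of its own, and from there the calculation has a barrier of 51.2 kcal/mol above the minimum at the reactant end of the path, in electronic energy at ωB97M-V/def2-TZVP//B3LYP-D3(BJ)/def2-SVP in the gas phase.

Where does the step lead? The path closes with a 9.1 kcal/mol reaction energy between the minima at the two ends of the path, in electronic energy at ωB97M-V/def2-TZVP//B3LYP-D3(BJ)/def2-SVP in the gas phase. The separate species show a 9.1 kcal/mol reaction energy between the reactant and the product, each at its lowest located minimum, in electronic energy at ωB97M-V/def2-TZVP//B3LYP-D3(BJ)/def2-SVP in the gas phase. A second level yields a 6.3 kcal/mol reaction energy between the minima at the two ends of the path, in electronic energy at B3LYP-D3(BJ)/def2-SVP in the gas phase. The blind forecast of -3.0 kcal/mol for the reaction energy in electronic energy between the reactant and the product, each at its lowest located minimum at ωB97M-V/def2-TZVP//B3LYP-D3(BJ)/def2-SVP in the gas phase was 12.1 kcal/mol too low.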